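On seeing `c1ccc(-c2cc(n(-c3ccc(cc3)F)n2)C[N:8](CCC[CH2:7][Br:2])CCN2CCN(CC2)C)cc1>>[N+:8]1(CCN2CCN(C)CC2)(CCC[CH2:7]1)Cc1n(nc(c1)-c1ccccc1)-c1ccc(F)cc1.[Br-:2]`, the forecaster thought that N8 would attack C7 of its own bromobutyl chain and expel bromide. In kind, the step is a ring closure in which an amine expels bromide from its own chain.

In the reactant, N8 carries three carbon arms: the bromobutyl chain, the pyrazolylmethyl group and the ethyl link to the methylpiperazine ring. The product holds a five-membered ring with a formal positive charge on its nitrogen, and bromide stands apart as an anion. The bond N8-C7 forms and C7-Br2 breaks.

The forecaster expected this step to turn a neutral molecule into a separated ion pair. It reasoned that only the molecule itself would stabilise the developing charges in the gas phase. The forecaster judged that this cost would be the main factor in the barrier. It expected relief from the good leaving ability of bromide, the polarizability of the large substrate and the proximity of the tethered nucleophile. The four-carbon tether should keep the approach at C7 short of straight, at a small added cost. The forecaster assumed that the departing bromide could find further stabilisation from nearby methylene groups and from the aryl and pyrazole groups.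

For the geometry, the forecaster reasoned that bromide would need to be advanced in leaving before the charge was compensated. It expected a clearly stretched C7-Br2 bond at the saddle point. The forecaster expected N8-C7 to be fairly short because the tether would hold the nitrogen close.

Both energies and geometries were computed with OrbMol v2 (a neural network potential). For the energies, gas-phase electronic energy is meant, counted from the minimum on the reactant side. The step as drawn has a -2.5 kcal/mol reaction energy between the path's two minima, the products staying together as an ion pair. The climb to the saddle point comes out as a barrier of 25.0 kcal/mol. The blind guess of 21.0 kcal/mol for the barrier lay 4.0 kcal/mol too low. A single starting conformer underlies the barrier.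

The geometry of the transition state comes next. Bond orders are Wiberg's, by GFN2-xTB. On the forming side, the product has N8-C7 measuring 1.51 Å at the path's product end, and the saddle point shows an N8-C7 length of 2.03 Å at the saddle. The forecast of 2.05 Å for N8-C7 ended up 0.02 Å too long. The same structure carries a bond order of 0.34 for N8-C7.

For the leaving bromide, the saddle point has a bond order of 0.53 for C7-Br2. The reactant has C7-Br2 at 1.95 Å at the start of the path, and the saddle point shows a C7-Br2 length of 2.54 Å in the transition state. The guess of 2.50 Å for C7-Br2 lay 0.04 Å too short. The potential mimics ωB97M-V with def2-TZVPD.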